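The reactant `N#C[C:9]1=[CH:3][CH:4]2N[CH:6]12` is a bicycle: a four-membered carbon ring made of C9, C3, C4 and C6 shares one edge with a three-membered ring whose third atom is a nitrogen bearing a hydrogen. The shared edge is C6-C4. A cyano group sits on C9, and C9 is drawn with a double bond to C3. C6 thus stands next to the carbon that carries the cyano group, while C4 stands next to the unsubstituted C3.

What has to happen to reach the product `N#C[c:9]1[cH:3][cH:4][nH][cH:6]1`? The product is a single five-membered ring in which the nitrogen still joins C4 and C6, and the cyano group is still on C9. The only bond that disappears from the drawing is the shared edge. C6-C4 breaks, and the two small rings open into one. No bond is formed between atoms that were unconnected. The remaining ring bonds among C6, C9, C3 and C4 are redrawn as those of the five-membered ring, with the nitrogen keeping its hydrogen throughout.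

How high is the saddle point for this opening, and how much energy separates the two ends of the path? How does each of these two numbers differ from one level of theory to another? A convention comes before any energy: unless something else is named, an energy here is an electronic energy at B3LYP-D3(BJ)/def2-SVP in the gas phase, and a barrier is counted from the minimum at the reactant end of the path.

At the level that supplied the structures, the opening of the shared edge carries a barrier of 34.5 kcal/mol in electronic energy above the minimum at the reactant end of the path at B3LYP-D3(BJ)/def2-SVP in the gas phase.

What do the other levels give for this barrier? In full, the barrier in electronic energy above the minimum at the reactant end of the path in the gas phase, always with the saddle point and the minima on both sides as optimised at B3LYP-D3(BJ)/def2-SVP, comes to 34.5 kcal/mol at B3LYP-D3(BJ)/def2-SVP, 34.7 kcal/mol at B3LYP/def2-SVP, 39.6 kcal/mol at M06-2X/def2-TZVP and 38.8 kcal/mol at ωB97M-V/def2-TZVP.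

Next, the energy between the two ends. The geometry's own level yields a reaction energy in electronic energy between the minima at the two ends of the path at B3LYP-D3(BJ)/def2-SVP in the gas phase that comes to -82.6 kcal/mol. Leaving the dispersion term aside, one finds a reaction energy in electronic energy between the minima at the two ends of the path at B3LYP/def2-SVP//B3LYP-D3(BJ)/def2-SVP in the gas phase that comes to -81.8 kcal/mol. The third level has a reaction energy in electronic energy between the minima at the two ends of the path at M06-2X/def2-TZVP//B3LYP-D3(BJ)/def2-SVP in the gas phase that comes to -77.1 kcal/mol. The fourth level returns a reaction energy in electronic energy between the minima at the two ends of the path at ωB97M-V/def2-TZVP//B3LYP-D3(BJ)/def2-SVP in the gas phase that comes to -76.7 kcal/mol.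

What remains is each shift of the barrier against the geometry's own level, in the same order of levels. For the dispersion term, at B3LYP-D3(BJ)/def2-SVP, in electronic energy, the D3(BJ) dispersion term moves the barrier, counted from the minimum at the reactant end of the path, by 0.2 kcal/mol, which counts as about the same.

For the third level, set against B3LYP-D3(BJ)/def2-SVP, M06-2X/def2-TZVP//B3LYP-D3(BJ)/def2-SVP raises the barrier, counted from the minimum at the reactant end of the path, by 5.1 kcal/mol, both in electronic energy in the gas phase.

For the fourth, set against B3LYP-D3(BJ)/def2-SVP, ωB97M-V/def2-TZVP//B3LYP-D3(BJ)/def2-SVP raises the barrier, counted from the minimum at the reactant end of the path, by 4.3 kcal/mol, both in electronic energy in the gas phase.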